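At the reactant end of the path, every bond still stands as drawn on the left of this reaction: `COc1cccc([C:6]2=[CH:4][C@H:1](C)[S:9](=O)(=O)[CH2:7]2)c1>>COc1cccc([C:6](/[CH:4]=[CH:1]\C)=[CH2:7])c1.O=[S:9]=O`. The step drawn here, read from left to right, is a cheletropic loss of sulfur dioxide from a 3-sulfolene to a diene.

The molecule on the left is one ring with a side group, and the plainest way in is to walk round that ring atom by atom. The ring has five atoms: C1, C4, C6, C7 and S9. S9 is the sulfur. It carries two oxygens, each doubly bonded to it, and it is joined to C1 on one side and to C7 on the other. C1 carries one hydrogen and one methyl group, and it is a stereocentre. C7 is a methylene carbon with two hydrogens. C4 carries one hydrogen and is joined by a double bond to C6. C6 carries the aryl group, a benzene ring with a methoxy group meta to the carbon joined to C6. The two carbons held by the sulfur differ as drawn: C1 bears the methyl group, and C7 bears two hydrogens. The aryl group stands next to C7, and the hydrogen of C4 stands next to C1.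

On the right stand two molecules. Sulfur dioxide, `O=[S:9]=O`, holds S9 and its two oxygens. The diene `[CH2:7]=[C:6](/[CH:4]=[CH:1]\C)c1cccc(OC)c1` holds C1, C4, C6 and C7 as an open chain of four carbons, with the methyl group on C1 and the aryl group on C6.

To get from left to right, two bonds break. C1-S9 breaks. C7-S9 breaks. The ring opens at the sulfur on both sides, and the three carbon-carbon bonds of the chain stay in place and change their order. C1-C4 rises to a double bond. C6-C7 rises to a double bond. C4-C6 drops to a single bond. The diene thus has its single bond in the middle of the chain and a double bond at each end, with C7 as the methylene end. The oxygens stay on S9, the methyl group stays on C1, and the aryl group stays on C6.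

At the saddle point, how far have C1-S9 and C7-S9 come, and where does this step stand among its like?

Counted from the minimum at the reactant end of the path, the energies are electronic, at B3LYP-D3(BJ)/def2-SVP in the gas phase; how far a bond has come is measured by the share made of its change in Wiberg bond order from end to end of the path. The step has a barrier of 22.7 kcal/mol and a reaction energy of +3.2 kcal/mol. The saddle point in numbers: C1-S9 2.52 Å (bond order 0.25) and C7-S9 2.15 Å (bond order 0.45). The 408 steps of its class, computed alike, have a median of 54% for how far the two breaking bonds have come at the saddle point, and eight of ten lie between 50% and 58%; here it is 56% on the mean: this step lies inside that span. Halved at the median of their reaction energies, +1.1 kcal/mol, these steps show a median of 54% at the saddle points of the half with the lower reaction energies and of 55% in the other half: within a point of each other: in this class the two halves do not part; this step is of the half with the higher reaction energies. Its class beside two others computed alike, in the order of their median reaction energies; each gives that median and the median of how far the bonds have come at the saddle points: 205 steps of the kind a 1,3-dipolar cycloaddition of a nitrile sulfide to an alkyne: -75.4 kcal/mol, 18%; 434 steps of the kind a 1,3-dipolar cycloaddition of an azide to an alkene: -21.0 kcal/mol, 35%; this step's own class, 408 steps: +1.1 kcal/mol, 54%. On a next step of this step's class allow for 4 points to either side of the class's median: eight of ten or more of its steps lie within that. With the geometries unchanged, a better level, ωB97M-V/def2-TZVP, gives this step a barrier of 37.3 kcal/mol and a reaction energy of +17.1 kcal/mol. At ωB97M-V/def2-TZVP the median reaction energy for this step's class would be about +14 kcal/mol in place of +1.1 kcal/mol. At ωB97M-V/def2-TZVP the median reaction energy for the 1,3-dipolar cycloaddition of a nitrile sulfide to an alkyne would be about -83 kcal/mol in place of -75.4 kcal/mol.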